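In `N#C[C:5]1=[CH:6]C[CH:8]=[CH:1]1.N#C[C:2]#[CH:9]>>N#C[C:5]1=[CH:1][C@@H:8]2C[C@H:6]1[CH:9]=[C:2]2C#N`, a cyano group sits on C5, next to the ring carbon C6, and the other cyano group sits on C2 of the alkyne, whose far end C9 bears a hydrogen.

As drawn, from left to right, this step is a Diels-Alder reaction with an alkyne as the dienophile.

What are the two molecules on the left? The diene `N#C[C:5]1=[CH:6]C[CH:8]=[CH:1]1` is a five-membered carbon ring with double bonds C6-C5 and C1-C8, linked through the single bond C5-C1. A methylene carbon closes the ring between C6 and C8. The alkyne `[CH:9]#[C:2]C#N` holds the triple bond C9-C2.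

What stands on the right? The product `N#C[C:5]1=[CH:1][C@@H:8]2C[C@H:6]1[CH:9]=[C:2]2C#N` is one bicyclic molecule. Its bridgehead carbons C6 and C8 are joined in three ways: through the methylene carbon, through C5 and C1, and through C9 and C2.

Which bonds are new? Two bonds form, C6-C9 and C8-C2. No pair of atoms bonded on the left stands unbonded on the right.

Which bonds keep their atoms and change their drawn order? C6-C5 drops to a single bond, and C1-C8 drops to a single bond. C5-C1 rises to a double bond. C9-C2 is drawn as a double bond in the product.

What sits at each new bond? C6-C9 joins two carbons that each bear a hydrogen. C8-C2 joins a carbon bearing a hydrogen to the carbon bearing a cyano group.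

Both levels are run on one set of geometries, from B3LYP-D3(BJ)/def2-SVP; the comparison is of electronic energies in the gas phase; a reaction energy is the difference between the separate, relaxed molecules of the two sides. This step's reaction energy is -31.6 kcal/mol at B3LYP/def2-SVP and -38.5 kcal/mol at B3LYP-D3(BJ)/def2-SVP: a shift of -6.9 kcal/mol. In this class, with 121 steps counted, the shift has its median at -8.6 kcal/mol; -10.8 kcal/mol to -6.9 kcal/mol holds eight of ten; this step, one of those counted, lies at the upper end of that span. Given a further step of the class, take 8.6 kcal/mol off its reaction energy at B3LYP/def2-SVP to estimate the one at B3LYP-D3(BJ)/def2-SVP; 2.2 kcal/mol is the margin, as far as that span reaches from the median; the margin tells how well the one level can stand in for the other in this class, not how accurate either is. On this step: -31.6 kcal/mol less 8.6 kcal/mol gives -40.2 kcal/mol; the value computed at B3LYP-D3(BJ)/def2-SVP is -38.5 kcal/mol, 1.7 kcal/mol away, inside the margin.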